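`C/[N+:3]([CH2-:4])=[CH:1]/[C:9](C)=[O:8].N#CC[CH:7]=[CH2:6]`

The bonds to be made, C1-C6 and C4-C7, and whatever has to be broken can be read from the two sides of `C/[N+:3]([CH2-:4])=[CH:1]/[C:9](C)=[O:8].N#CC[CH:7]=[CH2:6]>>C[N:3]1[CH2:4][C@@H:7](CC#N)[CH2:6][C@@H:1]1[C:9](C)=[O:8]`. The step drawn here, read from left to right, is a 1,3-dipolar cycloaddition of an azomethine ylide to an alkene. The left side holds two molecules. The dipole `[CH2-:4]/[N+:3](C)=[CH:1]\[C:9](C)=[O:8]` carries a formal positive charge on N3 and a formal negative charge on the methylene carbon C4, and a double bond joins N3 to C1. C1 bears an acetyl group, whose carbonyl carbon is C9 and whose oxygen is O8. In the alkene `[CH2:6]=[CH:7]CC#N`, C6 is the terminal methylene carbon, and C7 carries the cyanomethyl group. The right side holds one neutral molecule, `C[C:9](=[O:8])[C@H:1]1[CH2:6][C@H:7](CC#N)[CH2:4][N:3]1C`, a pyrrolidine whose five-membered ring runs through N3, C4, C7, C6 and C1. The new bond C1-C6 joins the acetyl-bearing carbon to the methylene end of the alkene, and the new bond C4-C7 joins the methylene end of the dipole to the cyanomethyl-bearing carbon. No pair of bonded atoms comes apart on the way to the product; what is gone is one component of each of two double bonds. C6-C7 drops to a single bond, and the carbon-nitrogen double bond of the dipole becomes a single bond as well. C1 and C7 are stereocentres in the product as drawn. The level is B3LYP-D3(BJ)/def2-SVP in the gas phase, for geometries and harmonic frequencies too; the class is one in which two molecules become one; a reaction energy here is the product side's energy less the reactant side's, taken between the separate, relaxed molecules of the two sides. This step's reaction energy is -51.8 kcal/mol in electronic energy and -47.2 kcal/mol with zero-point energy: a correction of +4.6 kcal/mol. The correction is a change in zero-point energy, the energy that every vibration keeps even at absolute zero: where two molecules join, part of their translation and rotation turns into new vibrations, which add to the product side's zero-point energy. Class aside, over 22,029 computed steps in which two molecules become one, none larger than 28 non-hydrogen atoms, +4.5 kcal/mol is the median correction, and from +3.4 kcal/mol to +5.6 kcal/mol lie four in five; so a step of no known class is estimated by its electronic reaction energy plus 4.5 kcal/mol, with 1.1 kcal/mol as the margin. That margin comes from the classes counted, most of them cycloadditions, and holds less often outside them. Set apart as this class, 449 counted steps show a median correction of +5.2 kcal/mol, with +4.6 kcal/mol to +6.3 kcal/mol for four in five; this step's own correction lies at the lower end of that range. For a further step of the class: add 5.2 kcal/mol to its electronic reaction energy to obtain the one with zero-point energy; margin 1.1 kcal/mol, as far as that range reaches from the median; it is the correction's spread that the margin measures: how accurate the reaction energy is at this level is another matter. On this step, by the count of molecules alone, -51.8 kcal/mol plus 4.5 kcal/mol gives -47.3 kcal/mol, 0.1 kcal/mol from the computed -47.2 kcal/mol: inside the count's margin of 1.1 kcal/mol. With the class's median instead, -51.8 kcal/mol plus 5.2 kcal/mol makes -46.6 kcal/mol, 0.6 kcal/mol away from the computed -47.2 kcal/mol, inside the class's margin of 1.1 kcal/mol; on this step the rule by the count of molecules is the closer of the two.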